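A first glance at the structures finds a ring in the making: `[CH2:7]=[S+:3][O-:5].CC(C)C(=O)[CH:1]=[CH2:8]>>CC(C)C(=O)[C@@H:1]1[CH2:7][S:3][O:5][CH2:8]1`. The step drawn here, read from left to right, is a 1,3-dipolar cycloaddition of a sulfine (a thiocarbonyl oxide) to an alkene. Partner A is `[CH2:7]=[S+:3][O-:5]`, which bears S3, O5 and C7, and partner B is `[CH2:8]=[CH:1]C(=O)C(C)C`, which bears C1 and C8. Two bonds form, C7-C1 and O5-C8, and the product holds a five-membered ring of C1, C7, S3, O5 and C8, with the carbonyl group on C1. The forecaster reasoned that the carbonyl group left the alkene electron-poor and polarised. It reasoned that C8 was therefore the more electrophilic end of the alkene. In the drawn product O5 is bonded to C8, and C7 is bonded to the substituted carbon C1. The forecaster judged this pairing less well matched electronically than the reverse, probably mistakenly, since in the usual picture the oxygen is the nucleophilic end of a sulfine. The forecaster concluded that the supposed mismatch would add to the barrier, counted in free energy from the complex of the partners. It reasoned that the carbonyl group beside C1 would hold back C7-C1. The forecaster expected the bond to the terminal carbon to be the shorter one at the transition state. It thought both forming bonds would still be long. The transition state should lie central on the path between complex and ring, neither clearly early nor clearly late.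

The calculation locates the exo, s-cis transition state, in which the reacting atoms form a ring of five atoms, with the oxygen of the carbonyl group on C1 on the same side of its bond to C1 as the double bond C1-C8. The carbon-carbon bond comes first as a matter of geometry: the closed ring shows C7-C1 at 1.55 Å at the product end of the path, and the saddle point shows C7-C1 at 2.36 Å at the transition state. For this distance, the forecast of 2.32 Å for C7-C1 is 0.04 Å shorter than the calculated value and counts as a hit. The carbon-oxygen bond shows O5-C8 at 1.42 Å at the product end of the path in the ring and O5-C8 at 1.99 Å at the transition state at the saddle point. The forecast of 2.15 Å for O5-C8 is 0.16 Å longer than the calculated value.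

Which pair of frontier orbitals stands closer in energy? Across the two partners, the gap from the HOMO of partner A to the LUMO of partner B at B3LYP-D3(BJ)/def2-SVP, 5.6 eV, is larger than the gap from the HOMO of partner B to the LUMO of partner A at B3LYP-D3(BJ)/def2-SVP, 4.5 eV. What does it cost to bring the partners to these distances? Energies enter at this question, and barriers are counted from the complex of the two partners; unless something else is named they are given in free energy (harmonic, 1 M), in the gas phase, at M06-2X/def2-TZVP//B3LYP-D3(BJ)/def2-SVP. The cost splits into the distortion of each partner and the attraction between them: the 11.9 kcal/mol of electronic energy to distort partner A, the 7.9 kcal/mol of electronic energy to distort partner B and the electronic interaction energy of -13.4 kcal/mol between them add up to the barrier of 6.4 kcal/mol in electronic energy above the separated molecules at B3LYP-D3(BJ)/def2-SVP in the gas phase. The height that the step presents from the complex is a barrier in free energy (harmonic, 1 M) above the complex of the two partners at M06-2X/def2-TZVP//B3LYP-D3(BJ)/def2-SVP in the gas phase that comes to 25.3 kcal/mol. The blind forecast of 21.5 kcal/mol for the barrier in free energy (harmonic, 1 M) above the complex of the two partners at M06-2X/def2-TZVP//B3LYP-D3(BJ)/def2-SVP in the gas phase lies 3.8 kcal/mol under the calculated value. The closing of the ring carries a reaction energy in free energy (harmonic, 1 M) between the minima at the two ends of the path at M06-2X/def2-TZVP//B3LYP-D3(BJ)/def2-SVP in the gas phase that comes to -23.9 kcal/mol.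

How far have the electrons moved at the saddle point? For this question, the charges are IAO charges and the bond orders are of Wiberg's kind, in the IAO basis, at B3LYP-D3(BJ)/def2-SVP. Between the two molecules the calculation places a net charge of -0.01 e on partner A at the transition state and a net charge of 0.01 e on partner B at the transition state. The oxygen end of partner A starts with a charge of -0.78 e on O5 at the reactant end of the path and stands at the saddle point with a charge of -0.66 e on O5 at the transition state. The bonds themselves come next. The two new links show a C7-C1 bond order of 0.32 and an O5-C8 bond order of 0.41. The bonds of the starting molecules show a C7-S3 bond order of 1.42, a C1-C8 bond order of 1.44 and an S3-O5 bond order of 1.12. Measured against the whole path, C7-C1 has made 32% of its change in bond order, and O5-C8 has made 42% of its change in bond order. On average the two forming bonds stand at 37% of their change in bond order, with a synchronicity of 0.87 at the transition state. Along the path the bonds change in one stage. That leaves the place of the saddle point on the path: the blind forecast that the transition state would be central does not hold: the saddle point is early.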